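`c1csc([C:7]#[CH:5])c1.Cl[B:8](Cl)[Cl:2]`

At one end of the alkyne, C7 bears a thiophene ring, joined through the ring carbon next to sulfur, and at the other end C5 bears one hydrogen; the second molecule, boron trichloride, has B8 bonded to three chlorine atoms, among them the reacting atom Cl2: `c1csc([C:7]#[CH:5])c1.Cl[B:8](Cl)[Cl:2]>>Cl[B:8](Cl)/[C:7](c1cccs1)=[CH:5]\[Cl:2]`. The step drawn here, read from left to right, is a haloboration of an alkyne, boron and the halogen adding to one side over four centres. The new C7-B8 bond joins boron to the alkyne carbon that carries the ring. The new C5-Cl2 bond joins chlorine to the alkyne carbon that carries hydrogen. B8-Cl2 breaks, and Cl2 passes from B8 to C5. C7-C5, a triple bond in the alkyne, is a double bond in the product. The product is an alkene: B8, with two chlorine atoms left on it, shares C7 with the ring, Cl2 shares C5 with hydrogen, and B8 and Cl2 stand cis across the double bond. The level is B3LYP-D3(BJ)/def2-SVP throughout, and the kind of energy is electronic; the structures are the gas-phase ones throughout, and a solvent model is laid on them in single-point calculations; every barrier is taken from the separated molecules. From the gas phase to a conductor-like polarizable continuum model of acetonitrile this step's barrier goes from 15.3 kcal/mol to 12.2 kcal/mol, a shift of -3.1 kcal/mol with the change of medium. With 56 steps of this class counted, this change of medium moves the barrier by -3.3 kcal/mol in the median; -5.6 kcal/mol to -1.0 kcal/mol covers eight of ten steps; this step, itself counted, lies within that span. For a further step that belongs to this class, take 3.3 kcal/mol off its barrier in the gas phase to estimate the one in the conductor-like model of acetonitrile, plus or minus 2.3 kcal/mol (so far does the span reach from its median); the margin is on the shift alone, not on how true the continuum model is; the margin of this class is larger than half of its median shift (2.3 kcal/mol against 3.3 kcal/mol): in eight of ten counted steps the barrier shifts the same way, by -5.6 kcal/mol at one end and -1.0 kcal/mol at the other. For the step at hand, 15.3 kcal/mol less 3.3 kcal/mol gives 12.0 kcal/mol; in the conductor-like model of acetonitrile the calculation finds 12.2 kcal/mol, a distance of 0.2 kcal/mol, inside the margin; with nothing taken off the gap would be 3.1 kcal/mol.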